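The groups on the reacting atoms can be read straight off the drawing: `CO[C:1]#[CH:7].c1ccc2c(c1)O[BH:6]O2>>CO[C:1](=[CH2:7])[B:6]1Oc2ccccc2O1`. The step drawn here, read from left to right, is a hydroboration of an alkyne by a free monomeric borane, boron and hydrogen adding to one side over four centres. The alkyne is methoxyacetylene, `[CH:7]#[C:1]OC`. Its triple bond joins C1 and C7. C1 carries the methoxy group through its oxygen, and C7 carries one hydrogen, so the two alkyne carbons differ. The borane is catecholborane, `[BH:6]1Oc2ccccc2O1`. Its boron, B6, carries the hydrogen H6 and two oxygens. Those oxygens close a five-membered ring with B6 and two neighbouring carbons of a benzene ring. Two bonds form and one breaks. B6-H6 breaks, and H6 leaves boron for the alkyne. C1-B6 forms, so C1 now bears boron next to the methoxy group. C7-H6 forms, so C7 is now a methylene end with two hydrogens. C1-C7 drops from a triple to a double bond. Electronic energies in the gas phase, barriers from the separated molecules; both levels on geometries from B3LYP-D3(BJ)/def2-SVP. 32.0 kcal/mol at B3LYP/def2-SVP, 25.0 kcal/mol at B3LYP-D3(BJ)/def2-SVP: this step's barrier moves by -7.0 kcal/mol between the two. Over 67 steps of the class, computed alike, that change has a median of -6.1 kcal/mol; its middle eight tenths run from -8.1 kcal/mol to -5.0 kcal/mol: this step lies inside that span. For a next step of this class computed alike, add the class's median to its barrier at B3LYP/def2-SVP and allow 2.0 kcal/mol either way for the barrier at B3LYP-D3(BJ)/def2-SVP: the sum lay that near in eight of ten or more of the steps counted. Left as it stands, this step's 32.0 kcal/mol at B3LYP/def2-SVP lies 7.0 kcal/mol from its barrier at B3LYP-D3(BJ)/def2-SVP; adding the median gives 25.9 kcal/mol and leaves 0.9 kcal/mol: within the allowance. This step is one of the 67 steps counted.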